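`C/[N:3]=[N+:9](\C)[N-:5]C(=O)C(F)(F)F.COC[C:2]#[CH:7]`

Start with what the drawings show. The partner `C/[N:3]=[N+:9](\C)[N-:5]C(=O)C(F)(F)F` carries a methyl group on N3, a methyl group on N9 and a trifluoroacetyl group on N5. Each alkyne has a hydrogen on C7 and the varied group on C2: methoxymethyl in `[CH:7]#[C:2]COC`, isopropyl in `[CH:7]#[C:2]C(C)C`. The new bonds are N3-C7 and N5-C2, and they close the five-membered ring of `COC[C:2]1=[CH:7][N:3](C)[N:9](C)[N:5]1C(=O)C(F)(F)F`. The varied group stands directly on an atom that gains a bond, and the new neighbour of that atom is the acylated N5. Nothing else differs between the two reactions.

What can be said before any energy is known? The forecaster reasoned that the electronic effects of the two groups would roughly cancel. Isopropyl would donate slightly to the alkyne, and the ether oxygen of methoxymethyl would make C2 a little more receptive to a nitrogen. The forecaster argued that shape would then decide. The methyl groups of isopropyl should press on the forming N5-C2 bond and on the acyl group. A methoxymethyl group should leave that bond more room, since its methylene could turn the oxygen away. The forecaster concluded that the methoxymethyl member would have the lower barrier, and it guessed the size of the gap.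

Now the barriers. What follows is electronic energy at ωB97M-V/def2-TZVP on geometries from B3LYP-D3(BJ)/def2-SVP in the gas phase wherever nothing else is named, with each barrier counted from the separated molecules. The blind forecast that the methoxymethyl member would have the lower barrier holds: the barrier in electronic energy above the separated molecules at ωB97M-V/def2-TZVP//B3LYP-D3(BJ)/def2-SVP in the gas phase for the isopropyl member, 11.3 kcal/mol, is higher than that for the methoxymethyl member, 10.1 kcal/mol. Set side by side, the barrier in electronic energy above the separated molecules at ωB97M-V/def2-TZVP//B3LYP-D3(BJ)/def2-SVP in the gas phase of the isopropyl member lies 1.2 kcal/mol above that of the methoxymethyl member. The blind forecast of 1.5 kcal/mol for the gap by which the methoxymethyl member would lie below the other, both barriers taken in electronic energy above the separated molecules at ωB97M-V/def2-TZVP//B3LYP-D3(BJ)/def2-SVP in the gas phase, came out 0.3 kcal/mol too large, which counts as a hit.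

Two barriers say nothing yet about the atoms. The group stands on C2. The bond to ask about next is N5-C2. How long is it at each saddle point? N5-C2 at the transition state of the isopropyl member, 2.29 Å, is longer than that bond at the transition state of the methoxymethyl member, 2.25 Å. Has the other new bond moved with it, and what of the charges on the remaining reacting atoms? The charges are IAO charges and the bond orders are of Wiberg's kind, in the IAO basis, at B3LYP-D3(BJ)/def2-SVP. The two members are about the same in the N3-C7 distance, the charge on N3, the charge on N5 and the charge on C7, all at the transition state. The one charge left is on C2, the atom that holds the group. The charge on C2 at the transition state of the methoxymethyl member, -0.02 e, is more negative than that at the transition state of the isopropyl member, 0.01 e.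

How does each member divide its two forming bonds? N5-C2 at the transition state of the methoxymethyl member, 2.25 Å, is longer than N3-C7, 2.07 Å. In the other member, N5-C2 at the transition state of the isopropyl member, 2.29 Å, is longer than N3-C7, 2.06 Å. Where do the saddle points stand on the path? The transition state is early in both members. And where does the step end? The reaction energy in electronic energy between the separate, relaxed molecules of the two sides at ωB97M-V/def2-TZVP//B3LYP-D3(BJ)/def2-SVP in the gas phase for the methoxymethyl member, -63.3 kcal/mol, and that for the isopropyl member, -63.3 kcal/mol, are about the same. One check remains, on the geometries' own level. The barrier in electronic energy above the separated molecules at B3LYP-D3(BJ)/def2-SVP in the gas phase for the methoxymethyl member, 3.5 kcal/mol, and that for the isopropyl member, 4.4 kcal/mol, are about the same.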